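What sits around the reacting atoms? In `C[B:3](C)[C:7](C)(C)[C:5](c1ccncc1)=[O:2]>>C[B:3](C)[O:2][C:5](c1ccncc1)=[C:7](C)C`, boron B3 carries two methyl groups and is bonded to C7. C7 bears two methyl groups of its own and is joined to the carbonyl carbon C5, and C5 carries a pyridine ring and the double bond to O2. What has to change to reach the right-hand side? B3-O2 forms and B3-C7 breaks, while C7-C5 rises to a double bond and C5-O2 drops to a single bond.

The step drawn here, read from left to right, is a 1,3-shift of boron from carbon to oxygen in an alpha-boryl ketone.

What might the structures alone lead one to expect? The forecaster reasoned that boron would form a stronger bond to oxygen than to carbon, with the oxygen lone pair donating into the empty p orbital on boron. It reasoned that the tetrasubstituted double bond in conjugation at C5 would help too. It expected the loss of the strong carbon-oxygen double bond to count against this, and it judged the net balance downhill. The forecaster pictured a cyclic transition state with boron bridging C7 and O2. It reasoned that the empty p orbital on boron and the weakened carbon-boron bond should keep the barrier down. It expected the cyclic arrangement and the reduced donor ability of the oxygen to push the other way.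

Those are expectations, so what exactly has to be counted to test them? Unless something else is named, an energy here is an electronic energy at ωB97M-V/def2-TZVP on geometries from B3LYP-D3(BJ)/def2-SVP in the gas phase and a barrier is counted from the reactant at its lowest located minimum.

How high is the saddle point, then? The calculation finds a 9.9 kcal/mol barrier above the reactant at its lowest located minimum, in electronic energy at ωB97M-V/def2-TZVP//B3LYP-D3(BJ)/def2-SVP in the gas phase. The blind forecast of 14.0 kcal/mol for the barrier in electronic energy above the reactant at its lowest located minimum at ωB97M-V/def2-TZVP//B3LYP-D3(BJ)/def2-SVP in the gas phase was 4.1 kcal/mol too high.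

Is that the only number that can be called the barrier? Start with the vibrations at their lowest. Including zero-point energy leaves a 9.9 kcal/mol barrier above the reactant at its lowest located minimum, in electronic energy with zero-point energy at ωB97M-V/def2-TZVP//B3LYP-D3(BJ)/def2-SVP in the gas phase. Enthalpy brings a 9.2 kcal/mol barrier above the reactant at its lowest located minimum, in enthalpy at ωB97M-V/def2-TZVP//B3LYP-D3(BJ)/def2-SVP in the gas phase. The harmonic free energy brings an 11.3 kcal/mol barrier above the reactant at its lowest located minimum, in free energy (harmonic, 1 atm) at ωB97M-V/def2-TZVP//B3LYP-D3(BJ)/def2-SVP in the gas phase.

Can the soft vibrations be trusted as harmonic? The treatment after Grimme places each vibration's entropy between that of a harmonic oscillator and that of a free rotor, the softer the vibration the closer to the rotor, while zero-point energy and enthalpy stay harmonic. That treatment yields a 10.8 kcal/mol barrier above the reactant at its lowest located minimum, in free energy (low modes after Grimme, 1 atm) at ωB97M-V/def2-TZVP//B3LYP-D3(BJ)/def2-SVP in the gas phase.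

What of the standard state? The harmonic treatment then carries an 11.3 kcal/mol barrier above the reactant at its lowest located minimum, in free energy (harmonic, 1 M) at ωB97M-V/def2-TZVP//B3LYP-D3(BJ)/def2-SVP in the gas phase. The Grimme treatment carries a 10.8 kcal/mol barrier above the reactant at its lowest located minimum, in free energy (low modes after Grimme, 1 M) at ωB97M-V/def2-TZVP//B3LYP-D3(BJ)/def2-SVP in the gas phase.

Where does the step lead? The path ends with a reaction energy of -24.9 kcal/mol between the minima at the two ends of the path, in electronic energy at ωB97M-V/def2-TZVP//B3LYP-D3(BJ)/def2-SVP in the gas phase. The geometry method has a reaction energy of -26.4 kcal/mol between the minima at the two ends of the path, in electronic energy at B3LYP-D3(BJ)/def2-SVP in the gas phase. The two species give a reaction energy of -21.8 kcal/mol between the reactant and the product, each at its lowest located minimum, in electronic energy at ωB97M-V/def2-TZVP//B3LYP-D3(BJ)/def2-SVP in the gas phase. As for the overall energy change, the blind forecast of -21.0 kcal/mol for the reaction energy in electronic energy between the reactant and the product, each at its lowest located minimum at ωB97M-V/def2-TZVP//B3LYP-D3(BJ)/def2-SVP in the gas phase was 0.8 kcal/mol too high, which counts as a hit.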